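`O[C@@H](Cc1ccccc1)C[C:1](c1ccccc1)=[O:4].[FeH2:9]<-1<-2(<-[C-]#[O+])<-[P:3](CC[NH:8]2CC[P:2]1(C)C)(C)C>>[FeH+:9]<-1<-2(<-[C-]#[O+])<-[P:3](C)(C)CC[NH:8]2CC[P:2]1(C)C.O[C@@H](Cc1ccccc1)C[C@@H:1](c1ccccc1)[O-:4]`

Start at the hydroxyl end of the ketone: a hydroxyl group and a benzyl group share one carbon, a methylene links that carbon to C1, and C1 carries a phenyl ring and the carbonyl oxygen O4. Now cross over to the metal complex, where Fe9 holds the hydrides H9a and H9b and N8 bears H8. Ethylene bridges link N8 to P2 and to P3, and both chelate rings close at Fe9. In the starting complex Fe9 carries carbon monoxide and an amine pincer with two dimethylphosphino arms. An arrow in the drawing is a bond whose two electrons come from the ligand. Energies and geometries were produced by OrbMol v2, a neural network potential. At the start the two molecules form one complex. The step is the shift of a hydride from a pincer complex of iron to a carbonyl group, as far as the ion pair. As drawn, C1-H9a forms, and Fe9-H9a breaks. The step ends at an ion pair, in which O4 is held by H8 on N8. The drawing leaves it out, but at the end H9a is still held by Fe9 as well.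

The forecaster was given the structures, the type of step, the method and a remark on the start, but no number. The forecaster saw two hydrides set opposite each other on iron and reasoned that each weakened the other's hold, which left H9a strongly hydridic. It judged that the electron-rich dimethylphosphino arms pushed the same way, that their small alkyl groups left little crowding, and that the single carbon monoxide took back some density without offsetting any of this. On the ketone side, the forecaster judged that the phenyl ring tempered the electrophilicity of C1 a little and that the chain added some hindrance, but the transfer was outer-sphere and needed no vacant site on iron. Two hydrogen bonds looked helpful, from H8 and from the side-chain hydroxyl group to O4, and together they were taken to stabilise the growing alkoxide charge, which mattered in the gas phase, where separating charge costs dearly. Iron also gained a vacant site, and the cation was pictured as staying tightly paired with the alkoxide. From all this the forecaster expected an easy step with a low barrier, though not a vanishing one, since the hydrogen-bonded minimum at the start already held some stabilisation. The saddle point was placed fairly early to middling, with Fe9-H9a stretched only a little and C1-H9a still well short of a finished bond.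

On to the results. OrbMol v2 approximates ωB97M-V/def2-TZVPD; a small network taught at that level on similar steps corrected the electronic energies. All three points were computed with paired spins, as a singlet. Gas-phase electronic energy is meant, measured from the starting minimum. The step takes a climb of 4.9 kcal/mol to the saddle point. The barrier starts from one conformer and arrangement of the partners, and a lower one is not ruled out. End minus start comes to -0.1 kcal/mol, and the two count as level. Electronic energies contain no zero-point energy, and a hydrogen moves in this step. For the barrier the guess was 9.0 kcal/mol, 4.1 kcal/mol too high.

Now the geometry, starting with the travelling hydride. At the saddle point C1-H9a measures 1.64 Å, and Fe9-H9a is 1.64 Å at the saddle. Over on the acceptor side, O4-C1 reads 1.25 Å at the transition state, and O4···H8 reads 1.85 Å at the saddle point. At the transition state N8-H8 comes to 1.03 Å. Then the rest of the metal's ligands: Fe9-N8 stands at 2.07 Å at the transition state, and at the transition state Fe9-P2 is 2.18 Å. Fe9-P3 stands at 2.19 Å in the transition state, and at the transition state Fe9-H9b is 1.54 Å. No bond lengths are given for the start and the end, as too few were checked. On C1-H9a in the transition structure the forecaster gave 1.75 Å, which is 0.11 Å too long, and on Fe9-H9a at the saddle the forecaster named 1.66 Å, which is 0.02 Å too long.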